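The forecaster judged that the structures alone should tell how this step runs. I start from the same place, with the drawing: `[CH2:2]=[CH:5][CH:3]=[CH2:8].O=C1NC(=O)[CH:1]=[CH:6]1>>O=C1NC(=O)[C@@H:1]2[CH2:8][CH:3]=[CH:5][CH2:2][C@H:6]12`. As drawn, from left to right, this step is a Diels-Alder reaction. Partner A is `[CH2:2]=[CH:5][CH:3]=[CH2:8]`, which bears C2, C3, C5 and C8, and partner B is `O=C1[CH:6]=[CH:1]C(=O)N1`, which bears C1 and C6.

I read the atoms one by one. Partner A is a chain of four carbons, in the order C2, C5, C3, C8. C2 and C8 are its two ends. Partner B is a five-membered ring with one nitrogen and two carbonyl groups. C1 and C6 are the two carbons of its double bond. Each of them is bonded to a carbonyl carbon. Now the bonds. C2-C6 forms. C8-C1 forms. A new six-membered ring closes. C5-C3 rises to a double bond. C2-C5 drops to a single bond. C3-C8 drops to a single bond. C6-C1 drops to a single bond. No atom leaves either partner. The five-membered ring stays in the product.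

Back to the forecaster. It reasoned that the two carbonyl groups would lower the empty orbital of partner B. It reasoned that the gap to the filled orbital of partner A should then be small. The forecaster guessed a barrier from that gap. The forecaster argued that the symmetry of both partners should give two forming bonds of equal length. It pictured those bonds still stretched beyond their final length at the transition state. It reasoned that the activated double bond of partner B should pull that structure toward the reactants. The forecaster concluded that the transition state would be early, with the new bonds still unformed and the double bond of partner B only starting to lengthen.

Now I want numbers, one item at a time. My order is orbitals, saddle point, bonds, charges, energy.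

I begin with the orbitals. The calculation places the HOMO of partner A at -6.5 eV at B3LYP-D3(BJ)/def2-SVP and the LUMO of partner B at -2.9 eV at B3LYP-D3(BJ)/def2-SVP. The gap from the HOMO of partner A to the LUMO of partner B at B3LYP-D3(BJ)/def2-SVP, 3.6 eV, is smaller than the gap from the HOMO of partner B to the LUMO of partner A at B3LYP-D3(BJ)/def2-SVP, 6.6 eV.

Next, the saddle point. The reacting atoms form a ring of six atoms, and the transition state is exo. The structure has a single imaginary frequency of 446i cm-1. I take the forming bonds one at a time. The optimised geometry has C2-C6 measuring 2.29 Å at the transition state. The forecast of 2.26 Å for C2-C6 turned out 0.03 Å too short, which counts as a hit. Across the ring, the same structure has C8-C1 measuring 2.29 Å. The forecast of 2.26 Å for C8-C1 turned out 0.03 Å too short, which counts as a hit. For scale I go to where the path ends, with C2-C6 measuring 1.55 Å at the product end of the path and C8-C1 measuring 1.55 Å.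

How far have the bonds come? Charges are IAO charges and bond orders are Wiberg bond orders in the IAO basis, at B3LYP-D3(BJ)/def2-SVP. The saddle point carries a bond order of 0.32 for C2-C6 at the transition state and a bond order of 0.32 for C8-C1. The two forming bonds have made 32% of their change in bond order on average. The blind forecast that the transition state would be early holds: this is an early transition state. C2-C6 and C8-C1 are about equally far along at the transition state. The path runs in one stage. Elsewhere in the ring of reacting atoms I find a bond order of 1.35 for C5-C3 at the transition state, a bond order of 1.54 for C2-C5 and a bond order of 1.48 for C6-C1.

Charge comes next. Partner A has given up 0.14 e of charge at the transition state, and partner B has taken up 0.14 e of charge at the transition state. I follow one atom on each partner. C2 starts with a charge of -0.27 e on C2 at the reactant end of the path and arrives at a charge of -0.24 e on C2 at the transition state. C6 starts with a charge of -0.16 e on C6 at the reactant end of the path and arrives at a charge of -0.19 e on C6 at the transition state.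

Energy remains. Here the level is ωB97M-V/def2-TZVP//B3LYP-D3(BJ)/def2-SVP in the gas phase, energies are told in electronic energy and a barrier is measured from the separated molecules, save where something else is named. The whole step comes with a -48.4 kcal/mol reaction energy in electronic energy between the separate, relaxed molecules of the two sides at ωB97M-V/def2-TZVP//B3LYP-D3(BJ)/def2-SVP in the gas phase. One question is left: how high is the climb? In the calculation, keeping the structures of the saddle point and of the minima on both sides as B3LYP-D3(BJ)/def2-SVP gave them, the barrier in electronic energy above the separated molecules in the gas phase is 8.7 kcal/mol at B3LYP-D3(BJ)/def2-SVP, 10.8 kcal/mol at M06-2X/6-31G(d), 7.0 kcal/mol at PBE0-D3(BJ)/def2-SVP, 12.7 kcal/mol at ωB97X-D/def2-SVP and 14.9 kcal/mol at ωB97M-V/def2-TZVP. The blind forecast of 16.5 kcal/mol for the barrier in electronic energy above the separated molecules at ωB97M-V/def2-TZVP//B3LYP-D3(BJ)/def2-SVP in the gas phase turned out 1.6 kcal/mol too high, which counts as a hit.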